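On seeing the structures, the forecaster thought of a nitroso group handed from one carbon to another while the chain comes apart. The reaction is `N[CH2:2][CH2:5][CH:6](N)[N:8]=O>>N[CH:6]=[CH2:5].N[CH2:2][N:8]=O`. The reactant `N[CH2:2][CH2:5][CH:6](N)[N:8]=O` carries an amino group and the nitroso group on C6, and a second amino group on C2, with C5 as the methylene between them. In the products, N8 is attached to C2 in `N[CH2:2][N:8]=O`, and C5 and C6 stay joined in `[CH2:5]=[CH:6]N`. Between the two pictures C2-N8 forms, C5-C2 breaks and C6-N8 breaks. The four atoms C2, C5, C6 and N8 make up a ring of four at the saddle point.

The forecaster reasoned that a four-membered ring of reacting atoms would be cramped and awkward for the orbitals, so that the barrier should be high. It reasoned that the amino group on C6 should feed electrons to the carbon that gives up N8 and should weaken that bond. It thought that the amino group on C2 should steady the carbon that takes N8 up. The forecaster held that these two helpers should take something off the barrier, but that they could not remove the cost of breaking a carbon-carbon bond in so tight a ring. On the geometry, the forecaster argued that one strong bond would break while a weaker one and a pi bond would form, so that the changes should run roughly evenly. It expected the breaking bond from N8 to be well stretched and expected the forming bond to N8 to be of like length. The forecaster concluded that the transition state should be central.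

Now the geometry that the calculation gives. The saddle point shows C2-N8 at 2.07 Å and C5-C2 at 2.38 Å and C6-N8 at 1.72 Å at the transition state. To put a figure on how much bonding remains at these distances, a convention is needed: the bond orders are of Wiberg's kind, in the IAO basis and the charges are IAO charges, at B3LYP-D3(BJ)/def2-SVP on the data set's geometries. The calculation gives a C2-N8 bond order of 0.42 at the transition state and a C6-N8 bond order of 0.62. For the carbon-carbon bond that is given up it gives a C5-C2 bond order of 0.31, and for its neighbour a C6-C5 bond order of 1.19. On how far each has come: C2-N8 has made 42% of its change in bond order, and C6-N8 has made 36% of its change in bond order. For the chain bond, C5-C2 has made 70% of its change in bond order. Set against the forming bond, C5-C2 is further along than C2-N8 at the transition state. Set against the other breaking bond, C5-C2 is further along than C6-N8 at the transition state. The changes thus run less evenly than the forecaster expected. Over the whole ring, on average the three forming and breaking bonds stand at 49% of their change in bond order at the transition state.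

Next comes the question of height, and with it a convention for the energies: unless something else is named, an energy here is an electronic energy at B3LYP-D3/TZVP in the gas phase, and a barrier is counted from the reactant as the data set optimised it on its own. The energies are the RGD1 data set's own, at B3LYP-D3/TZVP; the set assigned the saddle point to this reaction with a trained classifier and reports no path followed from it at a DFT level; bond orders and charges are ours, at B3LYP-D3(BJ)/def2-SVP on the data set's geometries. For the forward step the calculation gives a barrier of 61.0 kcal/mol in electronic energy at B3LYP-D3/TZVP in the gas phase (above the reactant as the data set optimised it on its own). Between the two sides it gives a reaction energy of 18.3 kcal/mol in electronic energy at B3LYP-D3/TZVP in the gas phase (between the molecules of the two sides, each as the data set optimised it on its own). For the way back, from the two fragments to the chain, it gives a 42.7 kcal/mol reverse barrier in electronic energy at B3LYP-D3/TZVP in the gas phase (above the separate products, each as the data set optimised it on its own).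

That leaves the verdicts, item by item. On the height: the blind forecast of 47.0 kcal/mol for the barrier in electronic energy at B3LYP-D3/TZVP in the gas phase (above the reactant as the data set optimised it on its own) came out 14.0 kcal/mol too low. On the bond that forms: the blind forecast of 2.05 Å for C2-N8 at the transition state came out 0.02 Å too short, which counts as a hit. On the bond from N8 that breaks: the forecast of 2.00 Å for C6-N8 came out 0.28 Å too long. On the look of the saddle point: the blind forecast that the transition state would be central holds: this is a central transition state.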